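`O=[C:3]=[CH:9]/[CH:1]=[C:8](/c1ccccc1)[CH:5]=[CH2:6]`

C3-C6 is the one bond to be made and none is broken outright in `O=[C:3]=[CH:9]/[CH:1]=[C:8](/c1ccccc1)[CH:5]=[CH2:6]>>O=[C:3]1[CH2:6][CH:5]=[C:8](c2ccccc2)[CH:1]=[CH:9]1`. As drawn, from left to right, this step is a six-electron ring closure of a dienylketene to a cyclohexa-2,4-dienone. The reactant `[CH2:6]=[CH:5]/[C:8](=[CH:1]\[CH:9]=[C:3]=O)c1ccccc1` is an open chain of six carbons with a ketene unit at one end. C3 holds the oxygen by a double bond, has a second double bond to C9 and bears no hydrogen. C9 carries one hydrogen and is singly bonded to C1. C1 and C8 share a double bond, drawn with C9 and C5 on the same side of it. C8 bears the phenyl group and is singly bonded to C5. C5 and C6 share a double bond, and C6 is a methylene end with two hydrogens. In the product `O=[C:3]1[CH:9]=[CH:1][C:8](c2ccccc2)=[CH:5][CH2:6]1`, C3-C6 closes a six-membered ring of C3, C9, C1, C8, C5 and C6. C3-C9 drops to a single bond, C9-C1 rises to a double bond, C1-C8 drops to a single bond, C8-C5 rises to a double bond, and C5-C6 drops to a single bond. C3 is now the carbonyl carbon of a ring ketone, bonded to C9 and to the methylene carbon C6. The barriers told here are electronic energies, all at B3LYP-D3(BJ)/def2-SVP; a solvent model enters by single points alone, on the geometries optimised in the gas phase; a barrier is counted from the minimum at the reactant end of the path. For this step a barrier of 6.7 kcal/mol in the gas phase stands beside one of 6.3 kcal/mol in a conductor-like polarizable continuum model of acetonitrile, and the shift is -0.4 kcal/mol. With 67 steps of this class counted, this change of medium moves the barrier by -0.4 kcal/mol in the median; -0.5 kcal/mol to -0.1 kcal/mol covers eight of ten steps; this step, itself counted, lies within that span. For a further step that belongs to this class, the estimate of the barrier in the conductor-like model of acetonitrile is the value in the gas phase less 0.4 kcal/mol; the margin that goes with the estimate is 0.3 kcal/mol, the span's greatest distance from the median; the margin speaks of the shift alone and leaves open whether the continuum model is right; more than half of the median shift is margin here (0.3 kcal/mol of 0.4 kcal/mol): the direction carries to a further step, the size much less so. Put to this step, the rule gives 6.7 kcal/mol less 0.4 kcal/mol, or 6.3 kcal/mol: to the tenth the barrier computed in the conductor-like model of acetonitrile; the barrier in the gas phase, left as it is, lies 0.4 kcal/mol from the value computed in the conductor-like model of acetonitrile.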